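`c1(-c2sc(cc2)C)c(Cl)[c:5]c(c(c1)C(=O)O)OC[CH:7]=[CH2:4]`

How far apart are C4 and C5 in the transition state? The step as drawn: `c1(-c2sc(cc2)C)c(Cl)[c:5]c(c(c1)C(=O)O)OC[CH:7]=[CH2:4]>>c1c(sc(C)c1)-c1cc(c2OC[CH:7][CH2:4][c:5]2c1Cl)C(O)=O`. In kind, the step is a six-membered ring closure by an aryl radical onto an allyl group.

Which atoms take part? In the reactant C5 is the ring carbon that carries the radical, and C4 is the methylene end of the allyl group, doubly bonded to C7. The allyl group hangs on an ether oxygen, and that oxygen sits on the ring carbon next to C5. The other neighbour of C5 bears the chlorine. The carboxylic acid stands on the ring one position beyond the ether oxygen, and a methylthiophene ring stands next to the chlorine.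

Which bonds change? C4-C5 forms, no bond is drawn as breaking, and C4-C7 turns into a single bond. In the product a new six-membered ring holds the ether oxygen, and the radical sits on C7.

Now the geometry, beginning with the double bond. The computed structure has C4-C7 at 1.32 Å at the start of the path. The computation returns C4-C5 of length 2.35 Å at the saddle point and a C4-C7 distance of 1.34 Å in the transition structure. With the ring closed, the structure has C4-C5 at 1.51 Å at the path's product end and a C4-C7 distance of 1.48 Å at the path's end.

For the energies, barriers start from the path's first minimum, in gas-phase electronic energy. The geometries and energies were computed with the neural network potential OrbMol v2.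

How high does the barrier lie? The computation returns a barrier that comes to 6.2 kcal/mol. Where does the step finish? This ring closure has a reaction energy of -39.4 kcal/mol between the minima at either end. The barrier belongs to a single starting conformer. The potential approximates ωB97M-V in def2-TZVPD.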